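Given `COc1cccc([C@@:8]2(C)[CH:5]=[CH:4][CH2:3][S:7]2(=O)=O)c1>>COc1cccc(/[C:8](C)=[CH:5]/[CH:4]=[CH2:3])c1.O=[S:7]=O`, which bonds change, where does the transition state lie, and how high is the barrier?

C8 carries a methyl group and a phenyl ring with a methoxy group in the meta position, and it is bonded to S7. S7 bears two oxygens and closes a five-membered ring with C8, C5, C4 and C3. C3 is a methylene carbon bonded to S7. C5 and C4 are joined by the ring's double bond, with C5 next to C8 and C4 next to C3. Two bonds break, C8-S7 and C3-S7, and S7 leaves with its two oxygens as sulfur dioxide. On the right of the arrow, C8-C5 and C4-C3 are drawn double and C5-C4 is drawn single.

As drawn, from left to right, this step is a cheletropic loss of sulfur dioxide from a 3-sulfolene to a diene.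

From the structures one would expect the two bonds to S7 to behave very differently. The forecaster reasoned that the bond from the methylene carbon C3 to sulfur would be comparatively strong. It reasoned that electron density developing at C8 would spread into the aryl ring and through C5 and C4 into the forming diene. The forecaster concluded that C8-S7 would lengthen first and that C3-S7 would follow once sulfur had largely detached from C8. The forecaster pictured a path in two stages, with a first stretch dominated by loss of C8-S7 and a second by loss of C3-S7. The forecaster assumed that the step would be endothermic in electronic energy, so the transition state should lie late. The forecaster judged that the tertiary aryl-bearing centre at C8 should lower the barrier of the bare ring a little.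

Now to the calculation. The level is B3LYP-D3(BJ)/def2-SVP in the gas phase and the energies are given in electronic energy, unless something else is named; a barrier is counted from the minimum at the reactant end of the path. By bond order is meant the Wiberg bond order in the IAO basis, by charge the IAO charge.

Along the climb the atom to watch is S7, with its bonds to C8 and C3: 25% into the stretch of the path in which the bonds change, the electronic energy at B3LYP-D3(BJ)/def2-SVP in the gas phase stands at 12.6 kcal/mol above the minimum at the reactant end of the path; C8-S7 is 2.19 Å long (bond order 0.49), C3-S7 is 1.99 Å long (0.63).

Where does the transition state lie? The transition state lies at 50% of the stretch of the path in which the bonds change. The blind forecast that the transition state would be late does not hold: judged by how far the bond changes have come, the transition state is central.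

How high is that transition state? The calculation gives a 19.5 kcal/mol barrier in electronic energy above the minimum at the reactant end of the path at B3LYP-D3(BJ)/def2-SVP in the gas phase. The same transition state carries a 33.3 kcal/mol barrier in electronic energy above the minimum at the reactant end of the path at ωB97M-V/def2-TZVP//B3LYP-D3(BJ)/def2-SVP in the gas phase. On the height, the blind forecast of 29.0 kcal/mol for the barrier in electronic energy above the minimum at the reactant end of the path at B3LYP-D3(BJ)/def2-SVP in the gas phase was 9.5 kcal/mol too high.

In what sequence do C8-S7 and C3-S7 change? C8-S7 is half changed at 42% of the stretch of the path in which the bonds change, and C3-S7 is half changed at 49% of that stretch. Concerning the sequence, the blind forecast that C8-S7 would change before C3-S7 along the path has these numbers leaning in its favour: they put C8-S7 ahead, though not by enough on every measure for a firm call. The forecast that the path would run in two stages does not hold: the path has a single stage.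

Back at S7 and its bonds to C8 and C3, 98% into the stretch of the path in which the bonds change, the electronic energy at B3LYP-D3(BJ)/def2-SVP in the gas phase stands at 8.1 kcal/mol above the minimum at the reactant end of the path; C8-S7 is 2.76 Å long (bond order 0.06), C3-S7 is 2.84 Å long (0.06).

The point at 98% of that stretch is not the path's end: its energy stands 11.8 kcal/mol above the minimum at the product end of the path. The calculation puts the whole step at a reaction energy of -3.7 kcal/mol in electronic energy between the minima at the two ends of the path at B3LYP-D3(BJ)/def2-SVP in the gas phase. B3LYP-D3(BJ)/def2-SVP puts this step's reaction energy too low: on the same geometries ωB97M-V/def2-TZVP gives +9.1 kcal/mol. In electronic energy the step is therefore uphill, not downhill.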